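`O=[C:5]([CH:3]=[N+:9]=[N-:7])[CH2:4]C1OCCO1>>[N:7]#[N:9].O=[C:5]=[CH:3][CH2:4]C1OCCO1`

`O=[C:5]([CH:3]=[N+:9]=[N-:7])[CH2:4]C(F)F>>[N:7]#[N:9].O=[C:5]=[CH:3][CH2:4]C(F)F`

Taken from left to right as drawn, each of the two reactions is a Wolff rearrangement.

The single change between the two reactions is the group on C4: the 1,3-dioxolan-2-yl member carries a five-membered ring of three carbons and two oxygens, joined to C4 through the ring carbon that lies between the two oxygens, and the difluoromethyl member carries one carbon with two fluorines and one hydrogen. On the left-hand side of each reaction stands one molecule, a diazo ketone: C5 is the carbonyl carbon, bonded to C4 and to C3, and the diazo unit sits on C3, with N9 bonded to C3 and N7 at the end of the chain. On the right-hand side stand two molecules, dinitrogen and a ketene. In both reactions the right-hand side has a new bond C4-C3, and C4-C5 and C3-N9 are gone. C5-C3 rises to a double bond. N9-N7 is drawn double on the left-hand side and triple on the right-hand side. The changed group sits directly on C4 on each side, and C4 is itself an atom whose bonds change.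

Both reaction energies are defined alike: the difference between the separate, relaxed molecules of the two sides, with the left-hand side subtracted; reactants and products keep the structures optimised at B3LYP-D3(BJ)/def2-SVP, where their harmonic frequencies are computed as well; a difference of 1.0 kcal/mol or less is too close to call; above that, the lower reaction energy is the more negative or less positive one; the level B3LYP-D3(BJ)/def2-SVP and the gas phase are common to the four reaction energies; each free energy is that of ideal gases at 1 atm and 298.15 K; two product molecules have more free motion than the one reactant had, and only the free energy counts that gain of entropy. For the reaction energy in electronic energy the calculation returns -23.7 kcal/mol for the 1,3-dioxolan-2-yl member and -22.7 kcal/mol for the difluoromethyl member; with a difference of 1.0 kcal/mol no lower member is named. In free energy, -36.0 kcal/mol is computed as the reaction energy of the 1,3-dioxolan-2-yl member, -34.9 kcal/mol as that of the difluoromethyl member: the 1,3-dioxolan-2-yl member is lower in reaction energy by 1.1 kcal/mol. The difference, the difluoromethyl member's reaction energy less the 1,3-dioxolan-2-yl member's, is itself a reaction energy: that of a formal exchange, the difluoromethyl member's reaction run forwards and the 1,3-dioxolan-2-yl member's run backwards. Between electronic energy and free energy the shifts in reaction energy are -12.3 kcal/mol for the 1,3-dioxolan-2-yl member, -12.2 kcal/mol for the difluoromethyl member; the difference reads +1.0 kcal/mol in electronic energy and +1.1 kcal/mol in free energy and so changes by 0.1 kcal/mol. From 108 reactions of this class 135 pairs were formed and counted: the median shift of a reaction energy is 12.5 kcal/mol in size, the median change of a difference 0.4 kcal/mol; eight in ten differences change by 0.7 kcal/mol or less; a lower member can be named in electronic energy in 63 pairs: in free energy the same member is lower in 48, the other in none, and the call is too close in 15; the pairs counted for the class include this pair. Looking ahead to the next pair of this class, estimate the difference in free energy by the one in electronic energy; eight times out of ten the two lie within 0.7 kcal/mol; of the 63 ranked pairs the ranking survives in 48; single reaction energies are shifted at least twice as much, 12.5 kcal/mol against 0.4 kcal/mol in the median; whether the harmonic treatment is right in itself, these counts do not say. Carried over unchanged, this pair's difference would be off by 0.1 kcal/mol, within the 0.7 kcal/mol allowed; in electronic energy no lower member can be named, while in free energy the 1,3-dioxolan-2-yl member lies lower.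

How often such an estimate holds was counted on some computed cases of the class; for further cases it may hold less often.

B3LYP-D3(BJ)/def2-SVP puts the electronic reaction energies too high: on the same geometries ωB97M-V/def2-TZVP gives -35.3 kcal/mol for the 1,3-dioxolan-2-yl member and -33.7 kcal/mol for the difluoromethyl member.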